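Start with what sits on the reacting atoms, as drawn: `CC(=O)c1ccc([C:6]#[C:1][CH2:8][O:7][S:2]C)cc1>>CC(=O)c1ccc([C:6]([S@@:2](C)=[O:7])=[C:1]=[CH2:8])cc1`. As drawn, from left to right, this step is a [2,3]-sigmatropic rearrangement of a propargylic sulfenate to an allenyl sulfoxide.

In the reactant the chain runs from the benzene ring through the alkyne C6-C1, on to the methylene carbon C8, then O7, then S2. C6 bears the benzene ring directly, and that ring carries an acetyl group para to the alkyne. C1 has just its two carbon neighbours, C6 and C8. C8 bears two hydrogens besides C1 and O7. O7 has two neighbours, C8 and S2, and S2 has two as well, O7 and a methyl group. So C6 and S2 stand at the two ends of that stretch, with C1, C8 and O7 between them.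

Five bonds change. C6-S2 forms, a new bond from the aryl-bearing alkyne carbon to sulfur. C8-O7 breaks, so C8 loses its oxygen. C6-C1, a triple bond in the reactant, drops to a double bond. C1-C8 rises to a double bond. O7-S2 rises to a double bond as well. At the saddle point the reacting atoms C6, C1, C8, O7 and S2 form a ring of five atoms. The acetyl group, the benzene ring and the methyl group on S2 keep their bonds as drawn.

New in the product: C6 bears S2 and the benzene ring, C1 is the middle carbon of an allene, C8 is its methylene end, and S2 bears C6, O7 and the methyl group, with a defined configuration drawn at sulfur.

Both barriers count from the reactant at its lowest located minimum, at B3LYP-D3(BJ)/def2-SVP in the gas phase, with geometries and harmonic frequencies of that level; in this class one molecule passes through the saddle point. Added here is the change in zero-point energy, the energy that a molecule's vibrations keep even at absolute zero. This reaction's barrier: 21.2 kcal/mol in electronic energy, 19.6 kcal/mol with zero-point energy; the correction is -1.6 kcal/mol. Four in five of 66 counted reactions of the class show a correction from -1.8 kcal/mol to -1.3 kcal/mol, median -1.5 kcal/mol. Among these reactions a correction of -1.5 kcal/mol brought the electronic barrier to the one with zero-point energy, within a margin of 0.3 kcal/mol, in at least four cases in five. For this reaction the median correction gives 19.7 kcal/mol, the computed barrier 19.6 kcal/mol: a gap of 0.1 kcal/mol, inside the margin.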